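At the reactant end of the path, every bond stands as drawn in the reaction: `CC(=O)/[CH:3]=[N+:7](\C)[CH2-:2].C[C:9]([N+](=O)[O-])=[CH2:6]>>CC(=O)[C@@H:3]1[N:7](C)[CH2:2][C@:9](C)([N+](=O)[O-])[CH2:6]1`. As drawn, from left to right, this step is a 1,3-dipolar cycloaddition of an azomethine ylide to an alkene.

Take the left-hand partner. C3 carries a hydrogen and a carbonyl group whose own carbon bears a methyl group, and C3 shares a double bond with N7. N7 holds a methyl group and the positive formal charge. Its other carbon neighbour, C2, is a methylene end with the negative formal charge. In the right-hand partner, C9 bears a methyl group and the nitro group, and C9 shares its double bond with C6, a methylene end.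

Reading across the arrow, two bonds form, C3-C6 and C2-C9, and C6-C9 and C3-N7 each drop to a single bond. The two outer atoms of the chain C3, N7, C2 are thus joined to the two alkene carbons. The product as drawn holds a five-membered ring of four carbons and one nitrogen, and it carries no formal charge on that nitrogen. In the product, C9 still holds the methyl group and the nitro group, and C3 still holds the carbonyl group; both atoms are drawn as stereocentres.

The transition state on this path has the endo shape, with the nitro group as the reference group, and the s-cis shape, with the oxygen of the carbonyl group on C3 on the same side of its bond to C3 as the double bond C3-N7.

Unless something else is named, barriers are counted from the complex of the two partners and given in electronic energy, in the gas phase, at B3LYP-D3(BJ)/def2-SVP. Throughout, bond orders are Wiberg bond orders in the IAO basis. The pairs to look at are C3 with C6 and C2 with C9. For these atoms, at 2% of the stretch of the path in which the bonds change, the electronic energy at B3LYP-D3(BJ)/def2-SVP in the gas phase is 1.0 kcal/mol above the complex of the two partners, with C3-C6 at 2.59 Å (bond order 0.14), C2-C9 at 2.78 Å (0.07).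

Where does the transition state lie? 31% of the stretch of the path in which the bonds change lies before the transition state. How high does it stand? The path has a barrier that comes to 2.6 kcal/mol above the complex of the two partners, in electronic energy at B3LYP-D3(BJ)/def2-SVP in the gas phase. Beside it stands a barrier that comes to 3.8 kcal/mol above the complex of the two partners, in electronic energy at ωB97M-V/def2-TZVP//B3LYP-D3(BJ)/def2-SVP in the gas phase. How far have the two forming bonds changed there? At the transition state the two forming bonds stand, on average, at 24% of their change in bond order; under 40% counts as early and over 60% as late, so it is early; the per cent of the stretch measures something else, the place on the way. The path has a single stage.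

The labels to return to are C3-C6 and C2-C9: at 50% of the stretch of the path in which the bonds change, the electronic energy at B3LYP-D3(BJ)/def2-SVP in the gas phase is 0.1 kcal/mol below the complex of the two partners, with C3-C6 at 2.03 Å (bond order 0.58), C2-C9 at 2.29 Å (0.38). From the point at 50% of that stretch the energy has 38.4 kcal/mol yet to fall to the minimum at the product end of the path. The calculation finds a reaction energy of -38.5 kcal/mol between the minima at the two ends of the path, in electronic energy at B3LYP-D3(BJ)/def2-SVP in the gas phase. For steps of this kind the more reliable ωB97M-V/def2-TZVP puts the reaction energy about 9 kcal/mol lower than B3LYP-D3(BJ)/def2-SVP does, which would make it about -48 kcal/mol for this step.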